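In `N#CC[C@@H:9]1[CH:5]=[CH:7][O:3]1>>N#CC/[CH:9]=[CH:5]/[CH:7]=[O:3]`, a cyanomethyl group and one hydrogen sit on C9, the saturated ring carbon, which is the stereocentre of the reactant. The cyano carbon stands two bonds from C9, with the methylene group of the side chain between them. The neighbouring ring atom C5 and the ring atom C7 each carry one hydrogen and no other group. The reactant is a neutral four-membered ring of one oxygen and three carbons, with one double bond in the ring. That double bond joins C5 to C7, and O3 links C7 to C9. The ring opens as O3-C9 breaks. O3-C7 rises to a double bond, C5-C9 rises to a double bond, and C7-C5 drops to a single bond. What is new in the open-chain product is an aldehyde group at C7 and a carbon-carbon double bond, drawn trans, at C5 and C9, each of which now bears one hydrogen. For this reaction's class there is a card (the numbers of one class's reactions, counted together), made from 54 reactions that we computed ourselves; as drawn, each is a four-electron ring opening of a 2H-oxete; without exception they start from a 2H-oxete with a group at position 2, the saturated carbon, a 3-methyl or 4-methyl-2H-oxete with a group at position 2, a 2-methyl-2H-oxete with a group at position 3 or 4, or a 2H-oxete with a trifluoromethyl group at position 4 and a group at position 2; where a reaction has more than one path, the card counts the one that forms the new stereogenic double bond in the (E) form. A barrier counts from the minimum at the reactant end of the path; all energies are electronic, at ωB97M-V/def2-TZVP//B3LYP-D3(BJ)/def2-SVP in the gas phase. From 15.2 kcal/mol to 27.5 kcal/mol run the middle eight tenths of the card's barriers; the median of all is 21.2 kcal/mol. With each member left out in turn, the median of the others misses its barrier by 3.9 kcal/mol on the mean and comes within two kcal/mol for 31% of them. The card's estimate for this reaction, made without it, comes to 21.1 kcal/mol. Calculated, this reaction's barrier is 27.7 kcal/mol. The range of eight in ten of the card's barriers has this one over its upper end. Estimate and calculation lie 6.6 kcal/mol apart, the estimate too low; on the mean the card errs by 3.9 kcal/mol, so this miss is the larger. At the saddle point, O3-C9: between 1.96 Å and 2.01 Å in eight of ten of the card's reactions, 1.98 Å by the card's estimate, 1.95 Å in the calculation.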